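`CC(=O)/[CH:2]=[N+:4](/C)[O-:6].NC(=O)[CH:5]=[CH2:7]`

On the structures as drawn, an acetyl group and one hydrogen sit on C2 of one molecule, a methyl group sits on the neighbouring N4, and a primary amide group sits on C5 of the other molecule, in `CC(=O)/[CH:2]=[N+:4](/C)[O-:6].NC(=O)[CH:5]=[CH2:7]>>CC(=O)[C@@H:2]1[N:4](C)[O:6][C@H:5](C(N)=O)[CH2:7]1`. As drawn, from left to right, this step is a 1,3-dipolar cycloaddition of a nitrone to an alkene.

The nitrone, `CC(=O)/[CH:2]=[N+:4](/C)[O-:6]`, carries its reacting atoms in a row: C2, N4, O6. C2 is double-bonded to N4. N4 bears a formal positive charge, and O6, singly bonded to it, bears a formal negative charge. The carbonyl carbon of the acetyl group is attached directly to C2, and the carbonyl itself stays as drawn on both sides of the reaction. The alkene, `NC(=O)[CH:5]=[CH2:7]`, is acrylamide. C5 is its inner alkene carbon, with one hydrogen and the amide group, and C7 is the methylene end, with two hydrogens. The amide group also stays as drawn.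

Two bonds form. C2-C7 is a new bond, which links the carbon of the nitrone to the methylene end of the alkene. O6-C5 is the other new bond, which links the oxygen of the nitrone to the alkene carbon that bears the amide group. C2-N4 drops to a single bond, and C7-C5 drops to a single bond. The transition state is exo, and at this saddle point the reacting atoms form a ring of five atoms.

The product, `CC(=O)[C@H:2]1[CH2:7][C@@H:5](C(N)=O)[O:6][N:4]1C`, has a new five-membered ring of three carbons, one nitrogen and one oxygen, and its formal charges are gone. In that ring, C2 bears the acetyl group, N4 the methyl group and C5 the amide group, and C2 and C5 are stereocentres as drawn.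

On geometries from B3LYP-D3(BJ)/def2-SVP throughout: electronic energies in the gas phase, with barriers from the separated molecules. This step's barrier is 3.6 kcal/mol at B3LYP-D3(BJ)/def2-SVP and 9.1 kcal/mol at B3LYP-D3(BJ)/def2-TZVP: it moves by +5.5 kcal/mol. Among the 299 steps of its class computed alike the median move is +5.5 kcal/mol; between +4.3 kcal/mol and +6.6 kcal/mol lie eight of ten: this step lies inside that span. For a next step of this class computed alike: add the class's median to the barrier at B3LYP-D3(BJ)/def2-SVP and allow for 1.2 kcal/mol: in eight of ten or more of these steps the sum lay that near the barrier at B3LYP-D3(BJ)/def2-TZVP. For this step too the sum came within the allowance: 9.1 kcal/mol, 0.0 kcal/mol from its barrier at B3LYP-D3(BJ)/def2-TZVP; taken as it is, the barrier at B3LYP-D3(BJ)/def2-SVP misses that at B3LYP-D3(BJ)/def2-TZVP by 5.5 kcal/mol; this step is itself among the 299 steps counted.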